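`C[C:3](C)([C:1]#[N:7])[Si:2](C)(C)C`

A: Si2-C3 has to break and Si2-N7 has to form, as drawn in `C[C:3](C)([C:1]#[N:7])[Si:2](C)(C)C>>C[C:3](C)=[C:1]=[N:7][Si:2](C)(C)C`.
B: What kind of step do we have in front of us?
A: The step drawn here, read from left to right, is a 1,3 shift of silicon from carbon to nitrogen in alpha-silyl nitriles.
B: Read the two sides for me. What sits on C3?
A: On the left C3 carries two methyl groups, the silicon and C1, and C1 is joined to N7 by a triple bond. On the right C3 has kept both methyl groups, has lost the silicon and is double-bonded to C1.
B: And the silicon itself?
A: Si2 keeps its three methyl groups on both sides. Only its fourth partner differs: C3 on the left, N7 on the right.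
B: And between C3 and N7?
A: C1 stands between them in both structures. C3-C1 rises to a double bond, and C1-N7 goes from triple on the left to double on the right. So the chain of C3, C1 and N7 stays intact, and Si2 moves from one end of it to the other.
B: Then what we have to follow is Si2 between C3 and N7. On what terms do we read the numbers?
A: The level is B3LYP-D3(BJ)/def2-SVP in the gas phase and the energies are given in electronic energy, unless something else is named; a barrier is counted from the minimum at the reactant end of the path. Throughout, the bond orders are of Wiberg's kind, in the IAO basis.
B: Show me Si2 against N7 and C3.
A: 2% of the way along the stretch of the path in which the bonds change the electronic energy at B3LYP-D3(BJ)/def2-SVP in the gas phase lies 15.5 kcal/mol above the minimum at the reactant end of the path; Si2-N7 measures 2.87 Å (bond order 0.04), Si2-C3 measures 2.04 Å (0.70).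
B: Do the two silicon bonds change together or one after the other?
A: Along the path Si2-C3 changes before Si2-N7.
B: At which points is each of them half changed?
A: Si2-C3 is half changed at 35% of the stretch of the path in which the bonds change, and Si2-N7 is half changed at 62% of that stretch.
B: Where does the transition state lie?
A: The transition state is reached at 50% of that stretch.
B: How high is the barrier?
A: The step carries a barrier of 51.6 kcal/mol at B3LYP-D3(BJ)/def2-SVP in the gas phase, in electronic energy, above the minimum at the reactant end of the path. Beside it stands a barrier of 51.4 kcal/mol at ωB97M-V/def2-TZVP//B3LYP-D3(BJ)/def2-SVP in the gas phase, in electronic energy, above the minimum at the reactant end of the path.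
B: Which of the two silicon bonds has come further at the transition state?
A: At the transition state, Si2-N7 is less advanced than Si2-C3.
B: And how far along is the transition state by bond order?
A: The two forming and breaking bonds have made 52% of their change in bond order at the transition state, on average: by that measure (under 40% early, over 60% late) it is central; where it lies on the way, in per cent of the stretch, is another measure.
B: Look at Si2 there, then, against N7 and C3.
A: 50% of the way along the stretch of the path in which the bonds change the electronic energy at B3LYP-D3(BJ)/def2-SVP in the gas phase lies 51.6 kcal/mol above the minimum at the reactant end of the path; Si2-N7 measures 2.21 Å (bond order 0.23), Si2-C3 measures 2.56 Å (0.19). The point at 50% of that stretch is not the path's end: its energy stands 46.3 kcal/mol above the minimum at the product end of the path. The calculation gives a 5.3 kcal/mol reaction energy at B3LYP-D3(BJ)/def2-SVP in the gas phase, in electronic energy, between the minima at the two ends of the path.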